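Student: When these two imines combine into one molecule, which bonds change, and how high is the hill between the two sides?

Let us read the drawings before any number. The reactants are `[H]/N=[CH:2]/CCC` and `C[N:9]=[CH2:7]`, and the single product is `[H]/N=[C:2](/CCC)[N:9](C)[CH3:7]`. C2 is the imine carbon of the reactant with the propyl chain. It is double-bonded to a nitrogen that bears one hydrogen, and it carries a propyl chain and the hydrogen H2. In the other reactant, C7 is a methylene carbon with a double bond to N9, and N9 carries a methyl group. In the product, C2 keeps its double bond to nitrogen and its propyl chain, and N9 bears two methyl groups, one of which is C7 with the former H2 on it.

Four bonds are involved. C7-H2 forms. N9-C2 forms. C2-H2 breaks. C7-N9 drops to a single bond. The reacting atoms C2, H2, C7 and N9 make up a ring of four atoms at the transition state.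

What would one expect from the drawings alone? The forecaster reasoned that a hydrogen bridging two carbons inside so small a ring would be poorly aligned, so the barrier should be above that of an ordinary polar addition. The forecaster thought that the propyl chain and the nitrogen on C2 would support positive charge building up on C2. It reasoned that the methyl group would make N9 a fair nucleophile and that the unsubstituted C7 would accept the hydrogen readily. In the forecaster's view these groups would change the cost only mildly. On the geometry, the forecaster argued that the lone pair next to C2 and the attack by N9 would push H2 off C2, so the breaking bond should be loosened further than the forming bond to hydrogen is tightened. Both bonds to H2 were expected to be stretched beyond ordinary length.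

Now the picture at the saddle point. The calculation gives 1.32 Å for C7-H2 and 2.04 Å for N9-C2 and 1.45 Å for C2-H2 at the transition state. On the forming bond to hydrogen: the forecast of 1.42 Å for C7-H2 is 0.10 Å longer than the calculated value and counts as a hit. On the breaking bond: the forecast of 1.36 Å for C2-H2 is 0.09 Å shorter than the calculated value and counts as a hit.

Lengths say where the atoms are; how far has each bond changed? A word on the terms: the charges are IAO charges and the bond orders are of Wiberg's kind, in the IAO basis, at B3LYP-D3(BJ)/def2-SVP on the data set's geometries. On the hydrogen transfer, C2-H2 stands at 60% of its change in bond order at the transition state, and C7-H2 stands at 54% of its change in bond order. On the two bonds to H2: the blind forecast that C2-H2 would be further along than C7-H2 at the transition state has the numbers leaning in its favour: they put C2-H2 ahead, though not by enough on every measure for a firm call. For the new bond between nitrogen and carbon, N9-C2 stands at 41% of its change in bond order at the transition state. The calculation adds that C2-H2 is further along than N9-C2 at the transition state. For the bond inside the small imine it finds a C7-N9 bond order of 1.25 at the transition state. On the whole, the three forming and breaking bonds have made 52% of their change in bond order on average, and the saddle point is central.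

Does H2 carry negative charge inside the ring? The calculation puts a charge of 0.07 e on H2 at the transition state and a charge of 0.22 e on C2.

Only now the energies. As a convention, energies are given in electronic energy at B3LYP-D3/TZVP in the gas phase, unless something else is named, and a barrier is counted from the separate reactants, each as the data set optimised it on its own. Bond orders and charges are ours, at B3LYP-D3(BJ)/def2-SVP on the geometries of the RGD1 data set; the energies are that set's own, at B3LYP-D3/TZVP; the set assigned the saddle point to this reaction with a trained classifier, and it reports no path followed from it at a DFT level. For the forward direction the calculation gives a 68.4 kcal/mol barrier in electronic energy at B3LYP-D3/TZVP in the gas phase (above the separate reactants, each as the data set optimised it on its own). On that height: the blind forecast of 42.0 kcal/mol for the barrier in electronic energy at B3LYP-D3/TZVP in the gas phase (above the separate reactants, each as the data set optimised it on its own) lies 26.4 kcal/mol under the calculated value. Comparing the two sides, the calculation gives a -27.0 kcal/mol reaction energy in electronic energy at B3LYP-D3/TZVP in the gas phase (between the molecules of the two sides, each as the data set optimised it on its own). For the way back it gives a reverse barrier in electronic energy at B3LYP-D3/TZVP in the gas phase (above the product as the data set optimised it on its own) that comes to 95.3 kcal/mol.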